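The forecaster thought first of a fragmentation, with one molecule giving two. Drawn out, the step is `C=[C:2]([NH2:9])[NH:7][C:4]#N>>C=[C:2]=[NH:7].N#[C:4][NH2:9]`.

What can be read off the drawing? C2 carries a methylene end, the amino nitrogen N9 and the nitrogen N7, and N7 carries the cyano group through C4. On the right, C2 and N7 stand in a cumulated chain with the methylene carbon, and N9 sits on the cyano carbon C4. So N9-C4 forms, while N7-C4 and C2-N9 break, and N7-C2 rises to a double bond. At the transition state the reacting atoms C2, N9, C4 and N7 form a ring of four atoms.

What should such a shift cost? The forecaster pictured the cyano group walking from N7 to N9 while C2 lets go of the amino nitrogen. It argued that the pi system at C4 could accept the incoming lone pair of N9, and that this would lower the cost of a four-centre shift. The forecaster judged N7 a reasonable leaving group because the departing electrons would become the new pi bond. The forecaster expected a price all the same, since two bonds would break and the enamine conjugation would be destroyed. It thought the amino nitrogen would be a weak donor toward C4, which would push the barrier up.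

Where should the saddle point lie? The forecaster expected a markedly endothermic step, with a conjugated enamine traded for a ketenimine and cyanamide. It inferred a late transition state on the product side. It expected C2-N9 to be largely broken and N9-C4 to be well formed. The forecaster reasoned its way to a figure for the barrier and for each of these two lengths.

How high is the climb? Barriers are counted from the minimum at the reactant end of the path; unless something else is named they are given in electronic energy, in the gas phase, at ωB97M-V/def2-TZVP//B3LYP-D3(BJ)/def2-SVP. In the calculation, on the geometries optimised at B3LYP-D3(BJ)/def2-SVP, the saddle point's and those of the minima on both sides, the barrier in electronic energy above the minimum at the reactant end of the path in the gas phase comes to 70.4 kcal/mol at B3LYP-D3(BJ)/def2-SVP, 70.5 kcal/mol at M06-2X/def2-TZVP and 68.8 kcal/mol at ωB97M-V/def2-TZVP. The blind forecast of 48.0 kcal/mol for the barrier in electronic energy above the minimum at the reactant end of the path at ωB97M-V/def2-TZVP//B3LYP-D3(BJ)/def2-SVP in the gas phase lies 20.8 kcal/mol under the calculated value.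

What does the step cost overall? The calculation arrives at a reaction energy of 18.9 kcal/mol in electronic energy between the minima at the two ends of the path at ωB97M-V/def2-TZVP//B3LYP-D3(BJ)/def2-SVP in the gas phase.

What motion carries the system across? The calculation locates a stationary point with a single imaginary frequency of 223i cm-1. N7-C4 makes up 93% of the stretching of the three forming and breaking bonds in the imaginary mode; C2-N9 makes up 4% of the stretching of the three forming and breaking bonds in the imaginary mode, and N9-C4 makes up 2% of the stretching of the three forming and breaking bonds in the imaginary mode.

How do the three bonds measure up? The forming bond comes with an N9-C4 distance of 1.34 Å at the product end of the path and an N9-C4 distance of 1.43 Å at the transition state. The forecast of 1.78 Å for N9-C4 is 0.35 Å longer than the calculated value.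

The bond that ties the amino nitrogen to its carbon stands at a C2-N9 distance of 1.38 Å at the reactant end of the path and a C2-N9 distance of 1.56 Å at the transition state. The forecast of 2.05 Å for C2-N9 is 0.49 Å longer than the calculated value.

The bond to the cyano group on the other side has an N7-C4 distance of 1.33 Å at the reactant end of the path and an N7-C4 distance of 2.14 Å at the transition state.

Where does the charge go on the two nitrogens? Here by bond order is meant the Wiberg bond order in the IAO basis, by charge the IAO charge, at B3LYP-D3(BJ)/def2-SVP. The nitrogen that gives up the cyano group appears as N7 with a charge of -0.30 e at the reactant end of the path and N7 with a charge of -0.57 e at the transition state. The amino nitrogen appears as N9 with a charge of -0.49 e at the reactant end of the path and N9 with a charge of -0.21 e at the transition state.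

How far has each bond come at the top of the climb? The optimised structure has an N9-C4 bond order of 0.96, an N7-C4 bond order of 0.22 and a C2-N9 bond order of 0.78. Between the remaining pair of atoms stands an N7-C2 bond order of 1.46. N9-C4 has covered 78% of the way to its product bond order, and N7-C4 has covered 82% of the way to its product bond order. C2-N9 has covered 33% of the way to its product bond order. Along the path the bonds change in one stage, and along the path C2-N9 lags behind N9-C4. The three forming and breaking bonds have made 64% of their change in bond order on average at the transition state. The calculation assigns the step a synchronicity of 0.75 at the transition state. The blind forecast that the transition state would be late holds: this is a late transition state.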